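`[Pd:6]<-1([Br:5])(<-[CH2:2]=[CH:3]1C(OC)=O)(<-[C:4]1N(C=CN1c1c(cccc1C)C)c1c(C)cccc1C)[c:1]1cc(ccc1F)-c1c2c(cccc2)c([nH]n1)=O`

The phthalazinone unit, with its carbonyl and its hydrogen on nitrogen, stays the same on both sides of this step, as do the fluorine on the benzene ring and the methyl ester on C3. The step is `[Pd:6]<-1([Br:5])(<-[CH2:2]=[CH:3]1C(OC)=O)(<-[C:4]1N(C=CN1c1c(cccc1C)C)c1c(C)cccc1C)[c:1]1cc(ccc1F)-c1c2c(cccc2)c([nH]n1)=O>>[Pd:6]<-12(<-[cH]3[c:1]1(c(F)ccc3-c1c3ccccc3c(=O)[nH]n1)[CH2:2][C@H:3]2C(OC)=O)([Br:5])<-[C:4]1N(c2c(cccc2C)C)C=CN1c1c(cccc1C)C`, and its alkene is methyl acrylate. The origin of geometries and energies is the neural network potential OrbMol v2. In the labels, C1 is the aryl carbon bonded to Pd6, C2 is the terminal alkene carbon, C3 is the alkene carbon bearing the ester, C4 is the carbene carbon and Br5 is the bromide. What happens here is an insertion of an alkene into a bond between palladium and an aryl carbon. The aryl ring has fluorine on one carbon next to C1, and the phthalazinone unit is attached through a ring carbon to the aryl carbon one position beyond the other neighbour of C1. In the end structure C2 links C1 to C3, and C3 is a stereocentre bearing hydrogen, the ester, C2 and Pd6. At the start Pd6 holds a dixylyl imidazolylidene carbene and bromide. In the drawing C1-C2 forms while Pd6-C2 breaks, Pd6-C1 loosens, C3-C2 drops from a double to a single bond and Pd6-C3 goes from a dative to a single bond.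

The drawing leaves several questions open. Must the alkene turn before it reacts? The alkene starts in the plane of the other ligands, so no turn from an upright form is in the barrier. Which atoms lie opposite one another on Pd6? On Pd6, C1 lies opposite Br5 at the start and C3 opposite C4 at the end, and no rearranged form was calculated. How is the aryl ring held once C1 has joined C2? At the end the ring that moved is held side-on by Pd6, through C1 and a neighbouring carbon, drawn as two arrows.

How far do C1 and C2 travel? C1-C2 is 2.68 Å at the start, 1.93 Å in the transition state and 1.52 Å at the end. Does the aryl carbon loosen from the metal by the saddle point? At the start Pd6-C1 is 2.03 Å, at the saddle point 2.12 Å. When does C2 part from the metal? Pd6-C2 runs from 2.37 Å through 2.35 Å in the transition structure to 2.74 Å. How far has the alkene unit stretched by the saddle point? At the transition state C3-C2 measures 1.42 Å; it is 1.35 Å at the start and 1.52 Å at the end. What becomes of the contact between C3 and the metal? Pd6-C3 goes from 2.12 Å at the saddle point to 2.07 Å at the end. How does the carbene carbon respond? At the start Pd6-C4 is 2.01 Å, at the saddle point 2.06 Å, at the end 2.12 Å.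

OrbMol v2 aims to copy ωB97M-V/def2-TZVPD; a small network trained at this level on like steps corrected its electronic energies. What happens to the bromide? Pd6-Br5 passes from 2.53 Å at the start to 2.47 Å at the saddle and to 2.44 Å at the end. The zero is the starting minimum, in gas-phase electronic energy. The insertion requires a climb of 13.2 kcal/mol to the saddle point. One starting conformer stands behind the barrier. The second minimum sits 9.0 kcal/mol below the first, and the energy profile closes with 22.2 kcal/mol for the reverse step.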